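`C[C:6]#[C:4]C.Brc1ccc([S:3][OH:2])cc1`

Two bonds have to form, C6-H2 and C4-S3, and one has to break, O2-H2. The reaction as drawn is `C[C:6]#[C:4]C.Brc1ccc([S:3][OH:2])cc1>>C/[CH:6]=[C:4](\C)[S@:3](c1ccc(Br)cc1)=[O:2]`. As drawn, from left to right, this step is a syn addition of a sulfenic acid to an alkyne over five centres, giving the vinyl sulfoxide. On the left stands the alkyne `C[C:6]#[C:4]C`: C4 and C6 are joined by a triple bond and each carries a methyl group. Its partner is `[OH:2][S:3]c1ccc(Br)cc1`, where S3 carries the bromophenyl ring and O2, and O2 carries H2. The bromine stands opposite S3 on the ring. On the right, C4 holds S3 and one methyl group, C6 holds the former H2 and the other, and C4 and C6 are joined by a double bond. O2 stays on S3, their single bond becoming a double bond, and the ring with its bromine stays as it is. As a chemist who plans from drawings, I read that as H2 moving from O2 over to C6, and S3 taking up C4 as a new neighbour. The two ends of the triple bond carry the same group, so C4 and C6 differ only in what they receive: S3 on one, H2 on the other. So five atoms take part in the drawn change: S3, O2, H2, C6 and C4. What I want from the calculation now is distances and a cost.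

For the bonds, the charges are IAO charges and the bond orders are of Wiberg's kind, in the IAO basis. For the cost, unless something else is named, an energy here is an electronic energy at B3LYP-D3(BJ)/def2-SVP in the gas phase, and a barrier is counted from the complex of the two partners. The atoms to watch are H2, S3 and C4. Once 1% of the stretch of the path in which the bonds change lies behind, the electronic energy at B3LYP-D3(BJ)/def2-SVP in the gas phase has come to 9.1 kcal/mol above the complex of the two partners; C6-H2 measures 1.87 Å (bond order 0.08), C4-S3 measures 2.80 Å (0.06), O2-H2 measures 0.99 Å (0.77).

Where does the transition state lie? 39% of the stretch of the path in which the bonds change lies before the transition state. How high does it stand? The calculation gives a barrier in electronic energy above the complex of the two partners at B3LYP-D3(BJ)/def2-SVP in the gas phase that comes to 20.8 kcal/mol. Alongside it stands a barrier in electronic energy above the complex of the two partners at ωB97M-V/def2-TZVP//B3LYP-D3(BJ)/def2-SVP in the gas phase that comes to 24.4 kcal/mol. How far have the bonds come there? Judged by how far the bond changes have come at the transition state, 42% on average (under 40% early, over 60% late), the transition state is central; the per cent of the stretch says where it lies on the way, which is another measure.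

Does H2 leave O2 as it arrives at C6? Along the path O2-H2 and C6-H2 change together. At the transition state, O2-H2 and C6-H2 are about equally far along. The path runs in one stage. How do the three bonds line up along the path? C6-H2 reaches half of its change at 40% of the stretch of the path in which the bonds change, O2-H2 reaches half of its change at 40% of that stretch, and C4-S3 reaches half of its change at 44% of that stretch.

Look again at C4-S3 and at the two bonds to H2. Once 97% of the stretch of the path in which the bonds change lies behind, the electronic energy at B3LYP-D3(BJ)/def2-SVP in the gas phase has come to 4.0 kcal/mol below the complex of the two partners; C6-H2 measures 1.10 Å (bond order 0.86), C4-S3 measures 1.93 Å (0.78), O2-H2 measures 1.87 Å (0.06). At 97% of that stretch the path is not yet at its end: the energy there lies 6.7 kcal/mol above the minimum at the product end of the path. Over the whole step the calculation finds a reaction energy in electronic energy between the minima at the two ends of the path at B3LYP-D3(BJ)/def2-SVP in the gas phase that comes to -10.7 kcal/mol. Oxidised sulfur needs a larger basis than def2-SVP. This step's reaction energy is better taken from ωB97M-V/def2-TZVP, which on the same geometries gives -17.9 kcal/mol.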